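`CC(C)(c1cccnc1)[C:4]#[CH:9].C[S:7][OH:6]>>CC(C)(c1cccnc1)[C:4](=[CH2:9])[S@:7](C)=[O:6]`

`CC(C)(c1cccc(Cl)c1)[C:4]#[CH:9].C[S:7][OH:6]>>CC(C)(c1cccc(Cl)c1)[C:4](=[CH2:9])[S@@:7](C)=[O:6]`

The two reactions shown share their class: either one, taken from left to right as drawn, is a syn addition of a sulfenic acid to an alkyne over five centres, giving the vinyl sulfoxide.

One ring position separates the two: where the 3-pyridyl member, drawn first, has a ring nitrogen, the 3-chlorophenyl member, drawn second, has a ring carbon carrying chlorine. The left-hand side of each reaction is two separate molecules. One is the terminal alkyne, with C4 triple-bonded to C9 and a hydrogen on C9. The other is the sulfenic acid, where S7 carries a methyl group and O6, and O6 carries H6. The right-hand side of each is one molecule, the vinyl sulfoxide: C9 is a terminal methylene carbon, and C4 carries S7. Two bonds form, C9-H6 and C4-S7. One breaks, O6-H6. C9-C4 is triple on the left and double on the right, and the sulfur-oxygen bond is single on the left and double on the right.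

The ring is attached to a carbon bearing two methyl groups, and that carbon is bonded to C4. The changed group sits on neither an atom whose bonds change nor a neighbour of one. Its ring position stands four bonds from C4, on the left-hand side and on the right-hand side.

The same structures, those optimised in the gas phase, are used in both media; the level B3LYP-D3(BJ)/def2-SVP and electronic energy are common to the four reaction energies; both reaction energies are defined alike: the difference between the separate, relaxed molecules of the two sides, with the left-hand side subtracted; two reaction energies within 1.0 kcal/mol of each other are too close to call; otherwise the more negative one is named as the lower.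

The 3-pyridyl member's reaction energy in the gas phase amounts to -27.1 kcal/mol, the 3-chlorophenyl member's to -27.6 kcal/mol, 0.5 kcal/mol from each other: no lower member is named.

The reaction energies in a conductor-like polarizable continuum model of acetonitrile are -25.3 kcal/mol (the 3-pyridyl member) and -26.9 kcal/mol (the 3-chlorophenyl member): a difference of 1.6 kcal/mol, and the 3-chlorophenyl member lies lower.

Run the 3-chlorophenyl member's reaction forwards and the 3-pyridyl member's backwards, on paper: the energy of that exchange is the 3-chlorophenyl member's reaction energy less the 3-pyridyl member's.

Between the gas phase and the conductor-like model of acetonitrile the shifts in reaction energy are +1.8 kcal/mol for the 3-pyridyl member, +0.7 kcal/mol for the 3-chlorophenyl member; with its sign, the difference is -0.5 kcal/mol before and -1.6 kcal/mol after the change, 1.1 kcal/mol apart.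

The count for this class covers 217 pairs built from 172 reactions: by size, reaction energies shift by 0.7 kcal/mol in the median and differences change by 0.5 kcal/mol; eight in ten differences change by no more than 0.9 kcal/mol; for the 144 pairs that can be ranked in the gas phase, the ranking in the conductor-like model of acetonitrile is the same in 133, reversed in none and too close to call in 11; the pairs counted for the class include this pair.

If a pair is a new one of this class, take the difference in the conductor-like model of acetonitrile to be its value in the gas phase: within 0.9 kcal/mol of that value eight times out of ten; the lower member stays the lower in 133 of 144 pairs that can be ranked; for a single reaction energy the median shift is 0.7 kcal/mol: above a difference's 0.5 kcal/mol, yet under twice that; the 0.9 kcal/mol reflects how the differences scatter, not how accurate the continuum model is.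

The rule, applied to this pair, misses by 1.1 kcal/mol, outside the 0.9 kcal/mol allowed; and a ranking is possible in the conductor-like model of acetonitrile (the 3-chlorophenyl member lower) but not in the gas phase.

How often such an estimate holds was counted on some computed cases of the class; for further cases it may hold less often.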